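`C[c:11]1[n:9][n:8][cH:1][n:2][n:3]1.CC(C)(C)[C:5]#[CH:7]>>CC(C)(C)[C:5]1=[CH:7][C@@H:1]2[N:8]=[N:9][C@@:11]1(C)[N:3]=[N:2]2`

`C[c:11]1[n:9][n:8][cH:1][n:2][n:3]1.CC(C)[C:5]#[CH:7]>>CC(C)[C:5]1=[CH:7][C@H:1]2[N:8]=[N:9][C@:11]1(C)[N:3]=[N:2]2`

Each of the two reactions drawn here, read from left to right, is a Diels-Alder reaction of an azine with an alkyne.

One group is all that differs between the two drawings: the group on C5, a tert-butyl in the tert-butyl member and an isopropyl in the isopropyl member. Everything else in these notes goes for both. The azine is a six-membered ring of four nitrogens and two carbons. Going round by label: C11, N9, N8, C1, N2, N3, with a methyl group on C11 and a hydrogen on C1. The alkyne is terminal: C7 carries a hydrogen, C5 carries the varied group. Two bonds form, C11-C5 and C1-C7, and none breaks as drawn. C5-C7 goes from a triple bond to a double bond. Inside the azine ring, C11-N3, C11-N9, N2-C1 and N8-C1 drop to single bonds, while N3-N2 and N9-N8 rise to double bonds. The varied group sits directly on a reacting atom: C5 gains a bond to C11, the carbon with the methyl group. Each product is a bicycle with bridgeheads C1 and C11, joined by three two-atom bridges: C5-C7, N9-N8 and N3-N2, each a double bond.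

A gap is called only where it is larger than 1.0 kcal/mol; one set of geometries, from the gas phase, serves both media; the zero of both barriers is the separated molecules; the numbers compared are electronic energies at B3LYP-D3(BJ)/def2-SVP.

The barriers in the gas phase are 18.9 kcal/mol for the tert-butyl member and 14.4 kcal/mol for the isopropyl member; the gap is 4.5 kcal/mol, and the lower barrier is the isopropyl member's.

In a conductor-like polarizable continuum model of toluene one finds a barrier of 18.9 kcal/mol for the tert-butyl member and of 14.5 kcal/mol for the isopropyl member; the isopropyl member's is the lower by 4.4 kcal/mol.

From the gas phase to the conductor-like model of toluene the tert-butyl member's barrier moves by 0.0 kcal/mol and the isopropyl member's by +0.1 kcal/mol: the gap (the isopropyl member's barrier less the tert-butyl member's) goes from -4.5 kcal/mol to -4.4 kcal/mol and so moves by 0.1 kcal/mol.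

Across 100 counted pairs of 84 reactions in this class, the same change of medium moves a barrier by 0.2 kcal/mol in the median and a pair's gap by 0.2 kcal/mol, sizes without sign; eight of ten gaps move by 0.5 kcal/mol or less; 46 of the pairs have a gap that is called in the gas phase: in the conductor-like model of toluene the order is kept in 38 of these, turned round in none and too close to call in 8; this pair is among those counted.

For a further pair of this class, carry the gap over from the gas phase to the conductor-like model of toluene unchanged and allow 0.5 kcal/mol, which covers eight cases of ten; a barrier by itself moves by 0.2 kcal/mol in the median, no further than a gap (0.2 kcal/mol); these numbers leave aside how near the continuum model comes to the truth.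

Here the gap moves by 0.1 kcal/mol, which is within the allowance of 0.5 kcal/mol; the pair's order holds: the isopropyl member has the lower barrier in the gas phase and in the conductor-like model of toluene.

How often such an estimate holds was counted on some computed cases of the class; for further cases it may hold less often.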